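`C[C@@H:1]1[O:3]C[C@H:7](C)[O:4]1`

Three bonds carry this step: O3-C1 breaks, C7-H7 breaks, and O3-H7 forms. The reactant `C[C@@H:1]1[O:3]C[C@H:7](C)[O:4]1` is a five-membered ring in which C1 lies between the two oxygen atoms O3 and O4, and C7, which bears a methyl group and H7, is bonded to O4. With labels the change reads `C[C@@H:1]1[O:3]C[C@H:7](C)[O:4]1>>C[CH-:1][O+:4]=[C:7](C)C[OH:3]`. Once O3 is released from C1 the ring is open, and O3 takes up H7 from C7 to become a hydroxyl group. The product `C[CH-:1][O+:4]=[C:7](C)C[OH:3]` is drawn with a negative formal charge on C1, a positive formal charge on O4, and a double bond between O4 and C7.

The saddle point and the minima on both sides of it were optimised at B3LYP-D3(BJ)/def2-SVP in the gas phase; the other two levels enter as single points on those geometries. Two questions are open. How high is the barrier for a step that opens a ring and moves a hydrogen atom to give a product drawn with separated charges? And how far does that number differ among these levels, for this one saddle point?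

A convention comes before any energy: unless something else is named, an energy here is an electronic energy at B3LYP-D3(BJ)/def2-SVP in the gas phase, and a barrier is counted from the minimum at the reactant end of the path. For the barrier, on the geometries optimised at B3LYP-D3(BJ)/def2-SVP, the saddle point's and those of the minima on both sides, the barrier in electronic energy above the minimum at the reactant end of the path in the gas phase comes to 94.1 kcal/mol at B3LYP-D3(BJ)/def2-SVP, 94.6 kcal/mol at B3LYP/def2-SVP and 93.6 kcal/mol at ωB97M-V/def2-TZVP.

The reaction energies are a separate matter. At the level of the geometries the product minimum stands at a 60.8 kcal/mol reaction energy in electronic energy between the minima at the two ends of the path at B3LYP-D3(BJ)/def2-SVP in the gas phase. The first single-point level yields a 60.4 kcal/mol reaction energy in electronic energy between the minima at the two ends of the path at B3LYP/def2-SVP//B3LYP-D3(BJ)/def2-SVP in the gas phase. The second yields a 71.9 kcal/mol reaction energy in electronic energy between the minima at the two ends of the path at ωB97M-V/def2-TZVP//B3LYP-D3(BJ)/def2-SVP in the gas phase.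

There remain the shifts of the barrier against the level of the geometries, taken in the same order. For the first, going from B3LYP-D3(BJ)/def2-SVP to B3LYP/def2-SVP//B3LYP-D3(BJ)/def2-SVP, in electronic energy in the gas phase, moves the barrier, counted from the minimum at the reactant end of the path, by 0.5 kcal/mol, which counts as about the same. For the second, going from B3LYP-D3(BJ)/def2-SVP to ωB97M-V/def2-TZVP//B3LYP-D3(BJ)/def2-SVP, in electronic energy in the gas phase, moves the barrier, counted from the minimum at the reactant end of the path, by 0.6 kcal/mol, which counts as about the same.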